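`C[Se@@:2]([CH2:6][C:7](Cc1ccccc1)=[CH2:4])=[O:9]`

Question: what barrier and what reaction energy does this step have at each of four levels of theory, and by how much does each other level's barrier differ from the barrier at the level of the geometry?

Selenium, Se2, carries a methyl group, the oxygen O9 and the methylene carbon C6. Next to C6 stands C7, which bears a benzyl group and is doubly bonded to the methylene end C4. The step as drawn is `C[Se@@:2]([CH2:6][C:7](Cc1ccccc1)=[CH2:4])=[O:9]>>C[Se:2][O:9][CH2:4][C:7](Cc1ccccc1)=[CH2:6]`. On the right, O9 stands between Se2 and C4, and selenium keeps its methyl group. Reading the two sides against each other, C4-O9 forms and C6-Se2 breaks. C7-C6 rises to a double bond, C4-C7 drops to a single bond, and Se2-O9 drops to a single bond. The step drawn here, read from left to right, is a [2,3]-sigmatropic rearrangement of an allylic sulfoxide or selenoxide (the Mislow-Evans type).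

The saddle point and the minima on both sides were optimised at B3LYP-D3(BJ)/def2-SVP in the gas phase, and every other level is a single point on those structures. At the saddle point, the reacting atoms Se2, O9, C4, C7 and C6 form a ring of five atoms. How high does this saddle point stand at each level? What reaction energy belongs to each level? How large is each shift against the geometry's own level?

For the energies, unless something else is named, barriers are counted from the reactant at its lowest located minimum and given in electronic energy, in the gas phase, at B3LYP-D3(BJ)/def2-SVP. The calculation starts from a 13.0 kcal/mol barrier at B3LYP-D3(BJ)/def2-SVP in the gas phase, in electronic energy, above the reactant at its lowest located minimum. The first single point yields a 17.9 kcal/mol barrier at M06-2X/6-31G(d)//B3LYP-D3(BJ)/def2-SVP in the gas phase, in electronic energy, above the reactant at its lowest located minimum. The same functional on another basis set yields a 20.6 kcal/mol barrier at M06-2X/def2-TZVP//B3LYP-D3(BJ)/def2-SVP in the gas phase, in electronic energy, above the reactant at its lowest located minimum. A second functional, on the basis set of the geometry's own level, yields a 19.9 kcal/mol barrier at ωB97X-D/def2-SVP//B3LYP-D3(BJ)/def2-SVP in the gas phase, in electronic energy, above the reactant at its lowest located minimum.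

Now the reaction energies, in the same order of levels. The geometry's own level gives a -14.3 kcal/mol reaction energy at B3LYP-D3(BJ)/def2-SVP in the gas phase, in electronic energy, between the reactant and the product, each at its lowest located minimum. Next stands a -19.3 kcal/mol reaction energy at M06-2X/6-31G(d)//B3LYP-D3(BJ)/def2-SVP in the gas phase, in electronic energy, between the reactant and the product, each at its lowest located minimum. The other basis set brings a -12.7 kcal/mol reaction energy at M06-2X/def2-TZVP//B3LYP-D3(BJ)/def2-SVP in the gas phase, in electronic energy, between the reactant and the product, each at its lowest located minimum. The second functional brings a -15.4 kcal/mol reaction energy at ωB97X-D/def2-SVP//B3LYP-D3(BJ)/def2-SVP in the gas phase, in electronic energy, between the reactant and the product, each at its lowest located minimum.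

The shifts against the geometry's own level come in that order too. In electronic energy in the gas phase, the change from B3LYP-D3(BJ)/def2-SVP to M06-2X/6-31G(d)//B3LYP-D3(BJ)/def2-SVP raises the barrier, counted from the reactant at its lowest located minimum, by 4.9 kcal/mol. For the other basis set, in electronic energy in the gas phase, the change from B3LYP-D3(BJ)/def2-SVP to M06-2X/def2-TZVP//B3LYP-D3(BJ)/def2-SVP raises the barrier, counted from the reactant at its lowest located minimum, by 7.6 kcal/mol. For the second functional, in electronic energy in the gas phase, the change from B3LYP-D3(BJ)/def2-SVP to ωB97X-D/def2-SVP//B3LYP-D3(BJ)/def2-SVP raises the barrier, counted from the reactant at its lowest located minimum, by 6.9 kcal/mol.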